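Put yourself in the forecaster's seat for a moment. What could it see? The drawn reactant `[H]/N=[C:4](/N)[C:6](=O)[OH:3]`, the two products `O=[C:6]=[O:3]` and `[H]/N=[CH:4]/N`, and the bonds that change. What could it not see? Any number of the calculation.

Read the structures with me. In the reactant C4 carries an imine nitrogen, an amino group and the carboxyl carbon C6. C6 in turn carries a carbonyl oxygen and the hydroxyl oxygen O3, and H3 sits on O3. In the products the former H3 sits on C4, and C6 and O3 belong to carbon dioxide. So C4-H3 forms, O3-H3 breaks and C6-C4 breaks. The reacting atoms C4, C6, O3 and H3 close a ring of four atoms at the transition state.

How did the forecaster get from there to a barrier? The forecaster reasoned that a hydrogen shift within so small a ring would cost a great deal, because the hydrogen should have to bend away from the direction of the oxygen lone pairs to reach the carbon. It then argued that the two nitrogen groups on C4 should stabilise the carbanion or carbene character that C4 would take on as C6-C4 breaks. The forecaster concluded that the barrier should therefore be somewhat below what it would assign to a simple acid.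

And the geometry? The forecaster pictured the hydrogen sitting between its two heavy atoms. It expected the bond to oxygen to be noticeably stretched, and it expected the bond to carbon to be still considerably longer than in the product. With the hydrogen pictured as roughly at the middle of its transfer, the forecaster judged that the transition state would be central.

The saddle point and the energies are the RGD1 data set's: electronic energies at B3LYP-D3/TZVP in the gas phase, each side as the set optimised it, each molecule on its own. The set assigned the saddle point to this reaction with a trained classifier and reports no path followed from it at a DFT level. Bond orders (Wiberg, IAO basis) and IAO charges are ours, at B3LYP-D3(BJ)/def2-SVP on the set's geometries.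

Look at the hydrogen at the saddle point. The optimised structure has C4-H3 at 1.40 Å at the transition state. On that distance: the forecast of 1.45 Å for C4-H3 was 0.05 Å too long, which counts as a hit. What about the other side of the hydrogen? There you find O3-H3 at 1.30 Å. The forecast of 1.25 Å for O3-H3 was 0.05 Å too short, which counts as a hit. The carbon-carbon bond of the ring appears as C6-C4 at 1.97 Å.

How far has each bond changed? Here the bond orders speak: C4-H3 stands at 36% of its change in bond order, and O3-H3 stands at 63% of its change in bond order. For the third bond, C6-C4 stands at 59% of its change in bond order. Put the three side by side and on average the three forming and breaking bonds stand at 52% of their change in bond order. As to the look of the saddle point, the blind forecast that the transition state would be central holds: the saddle point is central.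

Now the energies. For the reaction as a whole the calculation finds a reaction energy that comes to -7.8 kcal/mol. The way back has a reverse barrier above the separate products that comes to 78.7 kcal/mol. How high is the forward climb? It comes out as a barrier of 70.9 kcal/mol above the reactant. Against this height, the blind forecast of 60.0 kcal/mol for the barrier was 10.9 kcal/mol too low.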